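The bonds to make and break in `Fc1cccc(C(c2cccc(F)c2)[S@@H+:2][SiH2-:5])c1>>Fc1cccc(C(c2cccc(F)c2)[S:2][SiH3:5])c1` are Si5-H2, which forms, and S2-H2, which breaks. As drawn, from left to right, this step is a shift of a hydrogen from sulfur to silicon in the Lewis adduct of a silylene with a single thiol molecule, the second half of the insertion into the S-H bond, computed in the gas phase.

The reactant is one neutral molecule with opposite formal charges on neighbouring atoms: plus on S2, minus on Si5. S2 has three bonds, to H2, to Si5 and to a methine carbon outside the labelled set. Those three substituents differ, and the drawing specifies the configuration at S2. Si5 also has three bonds, one to S2 and two to its hydrogens. The methine carbon holds one hydrogen and two fluorophenyl rings. Each six-membered ring has one fluorine, meta to the ring carbon attached to the methine carbon. The two rings are the same group, so the methine carbon is no stereocentre. H2 is the sole hydrogen on S2, and the atom receiving it is the direct neighbour of S2, so H2 passes from one end of the Si5-S2 bond to the other. What is new in the product is the Si5-H2 bond: Si5 now bears three hydrogens and has four bonds, with no formal charge. S2 now bears two substituents, Si5 and the methine carbon, also with no formal charge and with no configuration to draw.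

Both barriers are electronic energies in the gas phase, counted from the reactant at its lowest located minimum, on geometries from B3LYP-D3(BJ)/def2-SVP. This step's barrier reads 14.2 kcal/mol at B3LYP/def2-SVP and 14.8 kcal/mol at B3LYP-D3(BJ)/def2-SVP, a move by +0.6 kcal/mol. That move has a median of +0.7 kcal/mol in its class (141 steps computed alike) and runs from -0.7 kcal/mol to +2.0 kcal/mol in eight of ten: this step lies inside that span. The steps scatter around the class's median move, +0.7 kcal/mol, by more than its size, so mind the allowance first; take the barrier at B3LYP/def2-SVP of a next step computed alike and add the median of its class; the barrier at B3LYP-D3(BJ)/def2-SVP should lie within 1.4 kcal/mol of that: in eight of ten cases or more a counted step stayed within the allowance. By themselves this step's two barriers differ by 0.6 kcal/mol; the median puts the sum at 14.9 kcal/mol, a distance of 0.1 kcal/mol: within the allowance. This step belongs to the 141 steps counted.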